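`[Pd+:6](<-[P:5](C1CCCCC1)(C1CCCCC1)C1CCCCC1)([c:3]1ccc(nc1C)NC(=O)c1cc([N+]([O-])=O)cnc1)<-[OH:4][B-:2](O)(O)[c:1]1ccc(F)cc1`

Three groups sit on Pd6: a phosphine at P5, an aryl ring at C3 and a hydroxyl at O4. Here is the step: `[Pd+:6](<-[P:5](C1CCCCC1)(C1CCCCC1)C1CCCCC1)([c:3]1ccc(nc1C)NC(=O)c1cc([N+]([O-])=O)cnc1)<-[OH:4][B-:2](O)(O)[c:1]1ccc(F)cc1>>[Pd:6]([c:3]1ccc(nc1C)NC(=O)c1cc(cnc1)[N+]([O-])=O)([c:1]1ccc(F)cc1)(<-[OH:4][B:2](O)O)<-[P:5](C1CCCCC1)(C1CCCCC1)C1CCCCC1` P5 belongs to tricyclohexylphosphine. The ring at C3 is a pyridine with a methyl beside C3. An amide on that ring leads to another pyridine, which carries a nitro group. B2 holds three hydroxyls, O4 among them, and a fluorophenyl ring through C1. The drawing puts a positive charge on Pd6 and a negative charge on B2. C1 leaves B2 for Pd6. The end form keeps O4 on Pd6 and carries both aryl rings on the metal. What happens here is a transmetalation from boron to palladium. I have a calculation to hold against the forecast. Both energies and geometries are those of the neural network potential OrbMol v2.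

The forecaster saw only the drawing and took the geometry as largely pre-organised, with the ipso carbon leaning into the open site opposite the phosphine. No ligand had to leave, it reasoned, and no large rotation was needed, and the step looked like one compact move through a four-membered ring of Pd6, O4, B2 and C1. Tetrahedral anionic boron seemed a good carbon donor and the cationic metal a strong acceptor, so it judged the barrier modest, with the ring fluorine and the strain of the four-membered ring keeping it from vanishing. It then pictured the charge separation collapsing as boron relaxed to neutral boric acid while a strong metal-aryl bond formed, which made the step clearly downhill. It held that gain back somewhat, as the boric acid stayed only a weak ligand opposite the pyridyl carbon. As the step ran downhill, it placed the saddle point fairly early to midway, with the forming bond only a little longer than a relaxed one and the breaking bond moderately stretched.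

The potential aims to copy ωB97M-V with def2-TZVPD. I open with the geometry. C1 already touches Pd6 at the start, though the drawing shows no bond between the two. Pd6-C1 goes from 2.34 Å through 2.15 Å in the transition state to 2.03 Å. C1-B2 is 1.66 Å before the step and 2.00 Å at the saddle point. Now the forecast on these two. The guess for the forming bond at the transition state, 2.20 Å, came out 0.05 Å too long; for the breaking bond at the saddle point the forecast came to 1.85 Å, 0.15 Å too short. Then the shape. Around Pd6, C1 faces P5 and O4 faces C3 at the saddle point. At the saddle point the angle P5-Pd6-C1 is 172°, after the step 175°. The angle C1-Pd6-O4 runs from 69° through 79° at the saddle point to 88°. At the saddle point Pd6-P5 measures 2.34 Å; it is 2.28 Å before the step and 2.42 Å after the step. At the saddle point the sum of the three oxygen-boron-oxygen angles at B2 comes to 342°; it is 329° before the step and 360° after the step.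

I leave the energies for last. Gas-phase electronic energy is meant, measured from the starting form, where nothing else is named. The step costs an 11.8 kcal/mol barrier in electronic energy. The barrier is that of one initial conformer. I set the forecast against it: the forecast of 9.0 kcal/mol for the barrier in electronic energy ended up 2.8 kcal/mol too low. Beside it stands a barrier of 11.2 kcal/mol in free energy at 298 K, low modes treated after Grimme. The end form faces a barrier of 13.2 kcal/mol in electronic energy for the way back. The second minimum sits 1.4 kcal/mol below the first in electronic energy. In free energy at 298 K the end lies at -2.4 kcal/mol against the start. On end minus start in electronic energy the forecaster gave -18.0 kcal/mol, which is 16.6 kcal/mol too low. No further arrangement of the groups round palladium was computed.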